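Question: in the reaction `CCC/[C:7](C)=[S+:6]/[O-:2].C[C:1]#[C:4]Br>>CCC[C@:7]1(C)[S:6][O:2][C:4](Br)=[C:1]1C`, which bonds change, which ring results, and how high is the barrier in each setting computed?

Two bonds have to be made, C7-C1 and O2-C4, and no bond breaks outright. In the same step C7-S6 drops to a single bond and C1-C4 drops to a double bond, while S6-O2 is drawn single on both sides of the arrow.

Start from the reactants. In `CCC/[C:7](C)=[S+:6]/[O-:2]`, C7 carries a propyl group and a methyl group and is doubly bonded to S6; S6 bears a formal positive charge and is singly bonded to O2, which bears a formal negative charge. The chain of C7, S6 and O2 has three atoms, and its two ends are C7 and O2. In `C[C:1]#[C:4]Br`, C1 and C4 share a triple bond; C1 carries a methyl group and C4 carries the bromine. This molecule offers two ring atoms, C1 and C4. Three atoms and two atoms make five, so joining the ends closes a five-membered ring. The labels settle the pairing: C7 meets C1, the carbon with the methyl group, and O2 meets C4, the carbon with the bromine.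

The product `CCC[C@:7]1(C)[S:6][O:2][C:4](Br)=[C:1]1C` shows the result: the ring runs C7, S6, O2, C4, C1 and back to C7. Its formal charges are gone, and S6 is bonded to C7 and O2 alone. C7 is now a stereocentre, carrying the propyl group, the methyl group, S6 and C1. C1 and C4 are joined by a double bond inside the ring, with the bromine on C4 and the methyl group on C1.

Both new bonds, C7-C1 and O2-C4, belong to the same step, and at the saddle point the reacting atoms form a ring of five atoms.

Energies are electronic, at B3LYP-D3(BJ)/def2-SVP; the barrier is counted from the complex of the two partners; each number in a solvent rests on single points at the gas-phase geometries and is set against the gas phase; 0.5 kcal/mol or less counts as about the same.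

The calculation gives a barrier of 22.6 kcal/mol in the gas phase.

Acetonitrile raises the barrier by 1.9 kcal/mol in the conductor-like model and raises it by 1.0 kcal/mol in SMD.

Toluene raises the barrier by 1.0 kcal/mol in the conductor-like model and raises it by 0.5 kcal/mol in SMD: the second counts as about the same as in the gas phase.

Acetonitrile leaves the barrier 0.9 kcal/mol above where toluene leaves it, both in the conductor-like model.

Charges are IAO charges.

The labelled atoms are C7, S6 and O2 in the unit with the formal charges and C1 and C4 of the triple bond; at them C7-C1 and O2-C4 form, C7-S6 drops to a single bond and C1-C4 drops to a double bond.

Signs aside, the labelled atoms bear 0.42 e less charge at the transition state than at the reactant end of the path.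

Take 100 steps computed alike whose labelled atoms bear over 0.10 e less charge, signs aside, at the transition state: acetonitrile in the conductor-like model lowers the barrier in 30 of them, leaves it about the same in 35 and raises it in 35; this step is among the 35 with the higher barrier; in SMD acetonitrile raises this step's barrier. A basis as small as def2-SVP describes oxidised sulfur poorly. This step's gas-phase barrier is better taken from ωB97M-V/def2-TZVP, which on the same geometries gives 30.3 kcal/mol.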